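In `[CH2:2]=[S+:1][O-:9].CC/[CH:8]=[CH:3]/C=O>>CC[C@@H:8]1[O:9][S:1][CH2:2][C@H:3]1C=O`, a formyl group sits on C3 and an ethyl group on C8, and each of these two carbons carries one hydrogen. As drawn, from left to right, this step is a 1,3-dipolar cycloaddition of a sulfine (a thiocarbonyl oxide) to an alkene. On the left stand the sulfine, whose methylene carbon C2 is doubly bonded to S1, with O9 attached to S1, and an alkene whose double bond joins C3 to C8. The sulfine carries a formal positive charge on S1 and a formal negative charge on O9. On the right stands one neutral molecule, a five-membered ring that holds O9 and S1 as neighbours and continues through C2, C3 and C8. The new bonds are C2-C3 and O9-C8. C2-S1 drops to a single bond, and C3-C8 drops to a single bond. C3 and C8 are stereocentres in the product as drawn, each bearing its substituent, a hydrogen and two ring neighbours. By reaction energy is meant the difference between the separate, relaxed molecules of the two sides; the comparison is of electronic energies in the gas phase; only the level of the energy changes: the geometries are those of B3LYP-D3(BJ)/def2-SVP. For this step the calculation gives a reaction energy of -41.2 kcal/mol at B3LYP-D3(BJ)/def2-SVP and of -24.0 kcal/mol at B3LYP-D3(BJ)/def2-TZVP: the reaction energy shifts by +17.2 kcal/mol. In this class, with 512 steps counted, the same change of level shifts the reaction energy by +18.3 kcal/mol in the median, by +17.3 kcal/mol to +19.8 kcal/mol in eight of ten; this step, one of those counted, lies under that span. Given a further step of the class, the reaction energy at B3LYP-D3(BJ)/def2-TZVP is estimated as the one at B3LYP-D3(BJ)/def2-SVP plus 18.3 kcal/mol; the margin is 1.5 kcal/mol, that span's farthest reach from its median; what the margin covers is the shift's spread among the counted steps, not the error of either level. On this step: -41.2 kcal/mol plus 18.3 kcal/mol gives -22.9 kcal/mol, where B3LYP-D3(BJ)/def2-TZVP gives -24.0 kcal/mol, a gap of 1.1 kcal/mol, inside the margin; a step beyond the span's end nearer the median can still lie inside the margin, which is the span's longer side.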